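Student: How close can one get to the transition state of this ring opening with nothing but the drawn structures?

Let us begin with what the forecaster could see. It had the two structures, the list of bonds that change, and the level and medium of the calculation to come. It had no energy, no distance and no bond order. The reactant is `C=C1[C:3](C)=[NH+:8][CH2:1][C@H:6]1[O-:7]`, a ring of five atoms in which N8 bears a formal positive charge and O7, attached to C6, bears a formal negative charge. C6 is the neighbour of C1 in that ring. The product is `[H]/[N:8]=[C:3](\C)C(=C)[CH:6]1[O:7][CH2:1]1`. In the step C1-O7 forms and C1-N8 breaks. A ring of three atoms, made of C1, C6 and O7, closes, the ring of five atoms opens, and both formal charges are gone from the drawing.

Now the reasoning. The forecaster pictured an internal substitution at C1, with O7 expected to attack from the side opposite the departing N8. It reasoned that a positively charged nitrogen should be an excellent leaving group, since it would depart as a neutral imine. It reasoned that the oxygen anion should need no effort to find its target, since the skeleton was thought to hold it right beside C1. The forecaster argued that a pair of separated charges in the gas phase should lie high above the neutral product, so the step was expected to release much energy. The forecaster concluded that the barrier should be small. It expected a transition state like the reactant, in which the bond to nitrogen would be only a little stretched and the new bond to oxygen would still be long.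

Next, what the calculation finds at the saddle point. The geometry there shows C1-O7 at 2.06 Å and C1-N8 at 1.98 Å at the transition state, and the structure has a single imaginary frequency of 571i cm-1. For scale, the calculation gives C1-N8 measuring 1.44 Å at the reactant end of the path and C1-O7 measuring 1.42 Å at the product end of the path. To say how far each bond has come, a convention is needed: the bond orders are of Wiberg's kind, in the IAO basis and the charges are IAO charges, at B3LYP-D3(BJ)/def2-SVP. By that count, C1-N8 stands at 57% of its change in bond order at the transition state, and C1-O7 stands at 38% of its change in bond order. Across the pair, on average the two forming and breaking bonds stand at 47% of their change in bond order. As for the course of the path, the path has a single stage.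

The energies also need their convention: energies are given in electronic energy at ωB97M-V/def2-TZVP//B3LYP-D3(BJ)/def2-SVP in the gas phase, unless something else is named, and a barrier is counted from the minimum at the reactant end of the path. The calculation gives a barrier of 23.1 kcal/mol in electronic energy above the minimum at the reactant end of the path at ωB97M-V/def2-TZVP//B3LYP-D3(BJ)/def2-SVP in the gas phase. For the step from end to end it gives a reaction energy of -21.2 kcal/mol in electronic energy between the minima at the two ends of the path at ωB97M-V/def2-TZVP//B3LYP-D3(BJ)/def2-SVP in the gas phase.

That leaves the guesses, one at a time. On the height of the climb: the blind forecast of 7.0 kcal/mol for the barrier in electronic energy above the minimum at the reactant end of the path at ωB97M-V/def2-TZVP//B3LYP-D3(BJ)/def2-SVP in the gas phase came out 16.1 kcal/mol too low. On the new bond to oxygen: the blind forecast of 2.10 Å for C1-O7 at the transition state came out 0.04 Å too long, which counts as a hit. On the bond to nitrogen: the forecast of 1.72 Å for C1-N8 came out 0.26 Å too short. On the place of the saddle point along the path: the blind forecast that the transition state would be early does not hold: the transition state is central.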